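`C[N+:6]([B-:7](F)(F)[CH2:4][C:1](c1c(F)c(F)c(F)c(F)c1F)=[CH2:8])=[CH2:2]>>C[N:6]([B:7](F)F)[CH2:2][CH2:8][C:1](c1c(F)c(F)c(F)c(F)c1F)=[CH2:4]`

`C[N+:6]([B-:7](F)(F)[CH2:4][C:1](C(F)(F)F)=[CH2:8])=[CH2:2]>>C[N:6]([B:7](F)F)[CH2:2][CH2:8][C:1](C(F)(F)F)=[CH2:4]`

As drawn, from left to right, either reaction is a transfer of the allyl group from boron to the imine carbon within the adduct of an allylborane with an imine, over a ring of six, giving an aminoborane.

Same in both: N6 carries a methyl group, is doubly bonded to the methylene carbon C2 and singly bonded to B7. B7 carries two fluorines and the methylene carbon C4. C4 is bonded to C1, and C1 is doubly bonded to the terminal methylene carbon C8. As drawn, N6 has the formal plus charge and B7 the formal minus charge.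

The bond changes are shared as well. C8-C2 forms, joining the two methylene ends. C4-B7 breaks, so the allyl unit leaves boron. The drawn bond orders shift too: C1-C4 rises to a double bond, C8-C1 drops to a single bond, and N6-C2 drops to a single bond.

Now the one change. The pentafluorophenyl member has a pentafluorophenyl ring on C1; the trifluoromethyl member has a trifluoromethyl group on that same atom. C1 is part of neither C8-C2 nor C4-B7. It stands directly between C8 and C4, so the varied group sits next to both the carbon taking the new bond and the carbon leaving boron.

Products: neutral as drawn, with no formal charges. B7 carries two fluorines and N6; N6 carries its methyl group, B7 and C2. The chain runs from N6 through C2 and C8 to C1, which bears the varied group and ends in the double bond to C4.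

Either member's barrier starts from the reactant at its lowest located minimum; electronic energy and the gas phase apply to every barrier here; the energies at both levels rest on the geometries optimised at B3LYP-D3(BJ)/def2-SVP; a gap is called only where it is larger than 1.0 kcal/mol. The pentafluorophenyl member comes to a barrier of 10.1 kcal/mol at M06-2X/def2-TZVP, the trifluoromethyl member to one of 12.7 kcal/mol: the two lie 2.6 kcal/mol apart, and the pentafluorophenyl member has the lower barrier. At ωB97M-V/def2-TZVP one finds a barrier of 11.1 kcal/mol for the pentafluorophenyl member and of 13.6 kcal/mol for the trifluoromethyl member; the pentafluorophenyl member's is the lower by 2.5 kcal/mol. Going from M06-2X/def2-TZVP to ωB97M-V/def2-TZVP, the barrier of the pentafluorophenyl member moves by +1.0 kcal/mol, that of the trifluoromethyl member by +0.9 kcal/mol: the gap (the trifluoromethyl member's barrier less the pentafluorophenyl member's) goes from +2.6 kcal/mol to +2.5 kcal/mol and so moves by 0.1 kcal/mol. For the 101 pairs counted in this class, which 97 reactions make up, a single barrier moves by a median of 0.9 kcal/mol, the gap of a pair by a median of 0.2 kcal/mol, signs left aside; eight of ten gaps stay within 0.4 kcal/mol; the order that is called at M06-2X/def2-TZVP, in 78 pairs, stands at ωB97M-V/def2-TZVP in 76, is turned round in none and is too close to call in 2; the count takes in this pair too. If a further pair of this class is in question, the gap at ωB97M-V/def2-TZVP is usually found within 0.4 kcal/mol of the gap at M06-2X/def2-TZVP; a single barrier is another matter: its median move, 0.9 kcal/mol, is at least twice the gap's, 0.2 kcal/mol; how true either level is lies outside these numbers. The gap of this pair moves by 0.1 kcal/mol, which lies within the 0.4 kcal/mol that covers eight cases of ten; the order of the two holds, with the pentafluorophenyl member the lower at M06-2X/def2-TZVP as at ωB97M-V/def2-TZVP.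

How often such an estimate holds was counted on some computed cases of the class; for further cases it may hold less often.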